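In `CC(C)[C@@H:8]([CH2:6][CH:3]=[CH2:9])[CH:5]=[CH2:1]>>CC(C)/[CH:8]=[CH:5]/[CH2:1][CH2:9][CH:3]=[CH2:6]` one bond has to be made, C9-C1, and one has to be broken, C6-C8. The new bond joins two methylene ends, each of which carries a double bond in the reactant. The broken bond joins the methylene carbon C6 to C8, the carbon that bears the isopropyl group.

What becomes of the double bonds? The reactant has two of them, and neither stays in place. C5-C1 drops to a single bond, and C9-C3 drops to a single bond. C8-C5 rises to a double bond, and C3-C6 rises to a double bond. Each side of the reaction therefore has two double bonds, at different positions in the chain.

Which atoms take part? Two units of three carbons do: C1, C5 and C8 in one, C9, C3 and C6 in the other. In the reactant the two units are linked through their C8 and C6 ends. In the product they are linked through their C1 and C9 ends. Both drawn molecules are open chains, with no ring in either.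

What becomes of C8? In the reactant it is a stereocentre, bearing a hydrogen, the isopropyl group, C5 and C6. In the product it is a carbon of a double bond and the stereocentre is gone. The product is drawn with the isopropyl group and C1 trans across C8-C5. C1 and C9 are now neighbouring methylene groups, and C6 is the methylene end of the terminal double bond. The isopropyl group stays on C8 throughout, and no bond inside it changes.

What lies between the two structures? At the transition state the reacting atoms C1, C5, C8, C6, C3 and C9 form a ring of six atoms, a chair.

What does it cost to reach this chair?

Each number in a solvent rests on single points at the gas-phase geometries, in electronic energy at B3LYP-D3(BJ)/def2-SVP, and is set against the gas phase; the barrier is counted from the minimum at the reactant end of the path; up to 0.5 kcal/mol counts as about the same.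

The calculation gives a barrier of 31.3 kcal/mol in the gas phase.

The conductor-like model raises the barrier by 0.4 kcal/mol in acetonitrile and raises it by 0.2 kcal/mol in toluene: both count as about the same as in the gas phase.

SMD lowers the barrier by 0.1 kcal/mol in acetonitrile and lowers it by 0.3 kcal/mol in toluene: both count as about the same as in the gas phase.

Which of the two continuum models is used, the conductor-like one or SMD, moves the barrier by no more than 0.5 kcal/mol for either solvent.

Charges are IAO charges.

The labelled atoms are the carbons C1, C3, C5, C6, C8 and C9 of the drawn chain, and at them C9-C1 forms, C6-C8 breaks, C3-C6 and C8-C5 rise to double bonds, and C9-C3 and C5-C1 drop to single bonds.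

At the transition state the labelled atoms bear about as much charge, signs aside, as at the reactant end of the path.

In every 100 steps computed alike whose labelled atoms bear about as much charge, signs aside, at the transition state, acetonitrile in the conductor-like model lowers the barrier in 51, raises it in 16 and leaves it about the same in 33: this step belongs to the 33 with about the same barrier; in SMD acetonitrile leaves this step's barrier about the same.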